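Student: What happens, bond by bond, when these two molecules meet?

Tutor: How far have the new ring bonds come at the transition state, and how high is the climb to it? Start with the drawing: `CCC(=O)[C:6]#[N+:1][N-:5]C.FC(F)(F)[N:4]=[CH2:8]>>CCC(=O)[C:6]1=[N:1][N:5](C)[CH2:8][N:4]1C(F)(F)F`.

As drawn, from left to right, this step is a 1,3-dipolar cycloaddition of a nitrile imine to an imine.

Partner A is `CCC(=O)[C:6]#[N+:1][N-:5]C`, which bears N1, N5 and C6, and partner B is `[CH2:8]=[N:4]C(F)(F)F`, which bears N4 and C8.

Read partner A along its chain. C6 carries a carbonyl group with an ethyl group on it, and C6 is triply bonded to N1, which bears the formal positive charge. N1 is joined to N5, which bears the formal negative charge and a methyl group. In partner B, N4 carries the trifluoromethyl group and is doubly bonded to C8, a methylene end. The product tells us how the ends pair up. Two bonds form, C6-N4 and N5-C8, and they close a ring of five atoms: C6, N1, N5, C8 and N4. C6-N1 goes from triple to double as drawn, and N4-C8 drops to a single bond. Three questions stand open: how far along is each change, which way does charge move, and what does it all cost?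

Take the geometry first. The optimised saddle point has a single imaginary frequency of 243i cm-1 and 2.33 Å for C6-N4 and 2.14 Å for N5-C8 at the transition state. The finished ring has C6-N4 measuring 1.44 Å at the product end of the path and N5-C8 measuring 1.46 Å.

Bond orders are Wiberg bond orders in the IAO basis and charges are IAO charges, at B3LYP-D3(BJ)/def2-SVP. How far has each new bond come? C6-N4 has made 19% of its change in bond order at the transition state, and N5-C8 has made 29% of its change in bond order. Among the bonds already present, the transition state has C6-N1 with a bond order of 2.09, N4-C8 with a bond order of 1.60 and N1-N5 with a bond order of 1.44. Where does this point lie between the two ends? On average the two forming bonds stand at 24% of their change in bond order, and this is an early transition state. Does an intermediate stand on the way? The path runs in one stage.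

Which partner sends charge to the other? Partner A has given up 0.16 e of charge at the transition state, and partner B has taken up 0.16 e of charge at the transition state.

Now the energies. The level is ωB97M-V/def2-TZVP//B3LYP-D3(BJ)/def2-SVP in the gas phase, the energies are given in electronic energy and a barrier is counted from the complex of the two partners, unless something else is named. The calculation puts the climb at a 6.3 kcal/mol barrier at ωB97M-V/def2-TZVP//B3LYP-D3(BJ)/def2-SVP in the gas phase, in electronic energy, above the complex of the two partners.

What does it take to bend each partner into its shape at the saddle point? The electronic distortion energy of partner B at B3LYP-D3(BJ)/def2-SVP in the gas phase, 5.3 kcal/mol, is smaller than that of partner A, 12.4 kcal/mol. The two bent partners meet with an electronic interaction energy of -21.7 kcal/mol between the two distorted partners at the transition state at B3LYP-D3(BJ)/def2-SVP in the gas phase.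

Where does the step end? The path closes with a reaction energy of -52.7 kcal/mol at ωB97M-V/def2-TZVP//B3LYP-D3(BJ)/def2-SVP in the gas phase, in electronic energy, between the minima at the two ends of the path.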